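What sits on the reacting atoms? In `C1CC[CH:5]=[N+:7]([O-:9])C1` C5 carries one hydrogen and a ring methylene, while N7 carries the formal positive charge and the oxide oxygen O9. C5 and N7 both belong to a six-membered ring. In `COC(=O)C[C:4]#[CH:3]` C3 is the terminal alkyne carbon with its hydrogen, and C4 carries a methylene that leads on to the ester group.

What do the two molecules make? The reaction as drawn is `C1CC[CH:5]=[N+:7]([O-:9])C1.COC(=O)C[C:4]#[CH:3]>>COC(=O)C[C:4]1=[CH:3][O:9][N:7]2CCCC[C@@H:5]21`.

As drawn, from left to right, this step is a 1,3-dipolar cycloaddition of a nitrone to an alkyne.

Two bonds form, C5-C4 and O9-C3. C5-N7 drops to a single bond, and C3-C4 drops from a triple to a double bond.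

What should this cost? The forecaster reasoned that the methylene would insulate the ester group from the triple bond, and that the alkyne would stay an unactivated one. It thought the two partners would be fairly evenly matched, with a weak interaction in both directions. It reasoned that joining C4 to C5 would fight the natural polarisation of a terminal alkyne, so this orientation should cost a little over the other one. It judged that an alkyne would be less distorted at the saddle point than an alkene, which should help a little.

What should the step release? The forecaster reasoned that two new bonds and a ring double bond would repay the lost triple bond and the carbon-nitrogen double bond. It expected the nitrogen-oxygen bond kept in the product to limit the gain only slightly.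

How high is the barrier? The setting, unless another is named: electronic energy, ωB97M-V/def2-TZVP//B3LYP-D3(BJ)/def2-SVP, the gas phase, with a barrier measured from the separated molecules. The calculation finds a barrier that comes to 9.3 kcal/mol in electronic energy above the separated molecules at ωB97M-V/def2-TZVP//B3LYP-D3(BJ)/def2-SVP in the gas phase.

The blind forecast of 18.0 kcal/mol for the barrier in electronic energy above the separated molecules at ωB97M-V/def2-TZVP//B3LYP-D3(BJ)/def2-SVP in the gas phase lies 8.7 kcal/mol over the calculated value.

What does the kind of energy do to that figure? Zero-point energy is the vibrational energy that a molecule keeps even at absolute zero. With that term the step has a barrier that comes to 11.0 kcal/mol in electronic energy with zero-point energy above the separated molecules at ωB97M-V/def2-TZVP//B3LYP-D3(BJ)/def2-SVP in the gas phase. Enthalpy brings a barrier that comes to 10.4 kcal/mol in enthalpy above the separated molecules at ωB97M-V/def2-TZVP//B3LYP-D3(BJ)/def2-SVP in the gas phase. Free energy brings a barrier that comes to 24.1 kcal/mol in free energy (harmonic, 1 atm) above the separated molecules at ωB97M-V/def2-TZVP//B3LYP-D3(BJ)/def2-SVP in the gas phase. The treatment of the low modes brings a barrier that comes to 24.9 kcal/mol in free energy (low modes after Grimme, 1 atm) above the separated molecules at ωB97M-V/def2-TZVP//B3LYP-D3(BJ)/def2-SVP in the gas phase. A change of standard state brings a barrier that comes to 22.2 kcal/mol in free energy (harmonic, 1 M) above the separated molecules at ωB97M-V/def2-TZVP//B3LYP-D3(BJ)/def2-SVP in the gas phase. The same change with the low-mode treatment brings a barrier that comes to 23.0 kcal/mol in free energy (low modes after Grimme, 1 M) above the separated molecules at ωB97M-V/def2-TZVP//B3LYP-D3(BJ)/def2-SVP in the gas phase.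

From where is the barrier counted? The two partners also form a complex at the reactant end of the path. From that zero the saddle point stands at a barrier that comes to 19.1 kcal/mol in electronic energy above the complex of the two partners at ωB97M-V/def2-TZVP//B3LYP-D3(BJ)/def2-SVP in the gas phase. In free energy the same zero carries a barrier that comes to 22.3 kcal/mol in free energy (harmonic, 1 atm) above the complex of the two partners at ωB97M-V/def2-TZVP//B3LYP-D3(BJ)/def2-SVP in the gas phase. Counted from the complex of the two partners the barrier in electronic energy at B3LYP-D3(BJ)/def2-SVP in the gas phase is 12.4 kcal/mol higher than counted from the separated molecules. Keep basis-set superposition in mind: with a double-zeta basis, partners that sit close use each other's basis functions, so the complex and the saddle point both come out a few kcal/mol too low relative to the separated molecules.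

Where does the step lead? The path ends with a reaction energy that comes to -41.2 kcal/mol in electronic energy between the minima at the two ends of the path at ωB97M-V/def2-TZVP//B3LYP-D3(BJ)/def2-SVP in the gas phase. It also shows a reaction energy that comes to -38.5 kcal/mol in electronic energy between the minima at the two ends of the path at B3LYP-D3(BJ)/def2-SVP in the gas phase. The two sides have a reaction energy that comes to -51.1 kcal/mol in electronic energy between the separate, relaxed molecules of the two sides at ωB97M-V/def2-TZVP//B3LYP-D3(BJ)/def2-SVP in the gas phase.

The blind forecast of -40.0 kcal/mol for the reaction energy in electronic energy between the separate, relaxed molecules of the two sides at ωB97M-V/def2-TZVP//B3LYP-D3(BJ)/def2-SVP in the gas phase lies 11.1 kcal/mol over the calculated value.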